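`Fc1ccc([C+]([CH:8]=[CH2:3])[CH:4]=[CH2:9])cc1>>Fc1ccc(C2=[CH:4][CH2:9][CH2:3][CH+:8]2)cc1`

`COc1cccc([C+]([CH:8]=[CH2:3])[CH:4]=[CH2:9])c1>>COc1cccc(C2=[CH:4][CH2:9][CH2:3][CH+:8]2)c1`

The two reactions drawn here belong to one class: read from left to right, each is a 4 pi electrocyclic ring closure of a pentadienyl cation.

In both reactions the reacting framework is a chain of five carbon atoms: C3 is double-bonded to C8, C8 is joined to a central carbon that carries the formal positive charge, and that central carbon is joined to C4, which is double-bonded to C9. The two vinyl arms end in the methylene carbons C3 and C9, and an aryl ring on the central carbon completes each cation. One new bond is drawn in each reaction: C3-C9 forms between the two chain ends. No bond breaks. C3-C8 drops to a single bond, and C4-C9 drops to a single bond. The central carbon and C4 are drawn doubly bonded in the product, and the formal positive charge stands on C8. Each product is a five-membered carbocyclic cation with the aryl ring on an alkene carbon. The one changed group is the ring substituent. The 4-fluorophenyl member carries fluorine para to the bond from ring to central carbon; the 3-methoxyphenyl member carries a methoxy group meta to that bond. In neither member does the substituent stand on C3 or C9, the atoms that gain a bond, or next to them: the aryl ring carbons and the central carbon lie between it and the reacting chain ends.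

The numbers compared are electronic energies in the gas phase; one set of geometries, from B3LYP-D3(BJ)/def2-SVP, serves both levels; which barrier is the lower is said only for gaps over 1.0 kcal/mol; the zero of both barriers is the reactant at its lowest located minimum. For the 4-fluorophenyl member the barrier at M06-2X/def2-TZVP is 13.3 kcal/mol, for the 3-methoxyphenyl member it is 12.2 kcal/mol: the two lie 1.1 kcal/mol apart, and the 3-methoxyphenyl member has the lower barrier. At ωB97M-V/def2-TZVP the barrier is 12.4 kcal/mol for the 4-fluorophenyl member and 11.2 kcal/mol for the 3-methoxyphenyl member: the two lie 1.2 kcal/mol apart, and the 3-methoxyphenyl member has the lower barrier. Going from M06-2X/def2-TZVP to ωB97M-V/def2-TZVP, the barrier of the 4-fluorophenyl member moves by -0.9 kcal/mol, that of the 3-methoxyphenyl member by -1.0 kcal/mol; taken as the 3-methoxyphenyl member's barrier less the 4-fluorophenyl member's, the gap is -1.1 kcal/mol at M06-2X/def2-TZVP and -1.2 kcal/mol at ωB97M-V/def2-TZVP, a move of 0.1 kcal/mol. For the 72 pairs counted in this class, which 38 reactions make up, 0.9 kcal/mol is the median size of a barrier's move and 0.2 kcal/mol that of a gap's; eight of ten gaps move by 0.4 kcal/mol or less; where the gap is called at M06-2X/def2-TZVP, in 63 pairs, the order holds at ωB97M-V/def2-TZVP in 61, turns in none and is too close to call in 2; this pair is one of those counted. If a further pair of this class is in question, the gap at ωB97M-V/def2-TZVP is estimated as the gap at M06-2X/def2-TZVP, plus or minus 0.4 kcal/mol in eight cases of ten; against a gap's 0.2 kcal/mol, a barrier's own median move is 0.9 kcal/mol: twice as much or more; none of these numbers says how accurate either level is. This pair's gap moves by 0.1 kcal/mol, within the allowance of 0.4 kcal/mol; the pair's order holds: the 3-methoxyphenyl member has the lower barrier at M06-2X/def2-TZVP and at ωB97M-V/def2-TZVP.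

How often such an estimate holds was counted on some computed cases of the class; for further cases it may hold less often.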